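On the left of `C[CH:8]1O[C:9](N)=[N:7][CH2:2]1>>C[CH:8]1O[C:9]1(N)[N:7]=[CH2:2]`, a methyl group and a hydrogen sit on C8, an amino group sits on C9, and C2 is a ring methylene. In this step, as in every member of its class, a carbon-carbon bond forms, a carbon-carbon bond breaks, a carbon-nitrogen single bond becomes a double bond and a carbon-nitrogen double bond becomes a single bond; the members are steps that start from one molecule, all from two public data sets and recomputed here. For the class it counts which bonds change and which of them share an atom, nothing else in the molecule; no member has more than 10 non-hydrogen atoms. C8, C9 and C2, with N7 and an oxygen, make up a five-membered ring in the reactant: C8 and C9 are both bonded to the oxygen, C8 is bonded to C2, C2 to N7, and N7 to C9 by a double bond. C9 carries three heteroatoms: the ring oxygen, the amino nitrogen and N7. C8 carries the ring oxygen beside its methyl group, and N7 is the one heteroatom on C2. In the step, the C8-C9 bond forms between two carbons that the oxygen already links, and the C8-C2 bond breaks. The C2-N7 bond rises to a double bond and the C9-N7 bond drops to a single bond. At the saddle point the reacting atoms C2, N7, C9 and C8 form a ring of four atoms. The product holds a new three-membered ring of C8, C9 and the oxygen, with the methyl group and a hydrogen on C8 and the amino group and N7 on C9; N7 is double-bonded to C2, now a terminal methylene. One level throughout, B3LYP-D3(BJ)/def2-SVP, geometries and harmonic frequencies included; 298.15 K, an ideal gas at 1 atm; in this class one molecule passes through the saddle point; each barrier is taken from the minimum at the reactant end of the path. To reach a free energy of activation the electronic barrier is corrected for zero-point energy, for thermal enthalpy and, through minus the temperature times its change, for entropy. In free energy the barrier of this step reads 77.3 kcal/mol, in electronic energy 81.8 kcal/mol: they differ by the correction, -4.5 kcal/mol. By itself the entropy term is -0.6 kcal/mol: on one molecule's way to the saddle point, translation and nearly all rotation stay as they were. Four in five of 139 counted steps of the class show a correction from -4.0 kcal/mol to -0.6 kcal/mol, median -2.2 kcal/mol; this step's correction lies under that range. On a further step of the class take 2.2 kcal/mol off the electronic barrier and keep a margin of 1.8 kcal/mol: that held in at least four of five counted steps. The rule's answer for this step is 79.6 kcal/mol, the calculated barrier 77.3 kcal/mol; they part by 2.3 kcal/mol: outside the margin. This step's electronic barrier is better taken from ωB97M-V/def2-TZVP, which on the same geometries gives 90.1 kcal/mol.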